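Bonds to make and break in `c1(cc[nH]n1)Nc1nc2n([n:4]ccc2)c1-c1nc(C)nc(c1)NC.c1(ccc([CH2:3][Br:8])cc1)F>>c1(nc(cc(NC)n1)-c1n2c(nc1Nc1cc[nH]n1)ccc[n+:4]2[CH2:3]c1ccc(cc1)F)C.[Br-:8]`: N4-C3 forms, C3-Br8 breaks. What happens here is a displacement of halide from an alkyl halide by a pyridine-type nitrogen. Reading the drawing: the substrate carries a fused bicycle of a five-membered and a six-membered ring. N4 is the ring nitrogen bonded to the bridgehead nitrogen. C3 is the methylene carbon of the fluorobenzyl bromide, sitting between the fluorinated ring and Br8. Both reactants are neutral. In the product N4 carries a formal positive charge, and Br8 stands alone as bromide.

So what do I actually mean when I write "the barrier" for this step? How high is the saddle point, in which kind of energy, and above what? Convention for these notes: the zero is the separated molecules, with gas-phase electronic energy, unless noted. Both energies and geometries stem from a neural network potential, OrbMol v2. For this step the calculation finds a barrier of 32.3 kcal/mol above the isolated molecules, in electronic energy. The barrier belongs to one starting conformer.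

Note to self on the low modes after Grimme: each vibration's entropy is placed between that of a harmonic oscillator and that of a free rotor, the softer the vibration the closer to the rotor, while zero-point energy and enthalpy stay harmonic. Free energy (low modes treated after Grimme, 1 atm and 298 K) instead of electronic energy lifts the barrier counted from the isolated molecules by 15.5 kcal/mol. The figure to quote for this kind of energy is a barrier of 47.8 kcal/mol above the separated molecules, in free energy.

Now the zero. The two partners can also sit together as a pair, and that pair is a zero of its own. How far apart are the two zeros? The electronic barrier is 11.2 kcal/mol higher from the complex of the two partners than from the isolated molecules. On that count the saddle point stands at a barrier of 43.5 kcal/mol above the partners' complex, in electronic energy. The free-energy version of that count is a barrier of 43.8 kcal/mol above the two partners' complex, in free energy. The potential approximates ωB97M-V/def2-TZVPD.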